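`Clc1ccc([N:6]=[N+:5]=[N-:4])cc1.FC(F)(F)[C:9]#[C:8]C(F)(F)F`

On the alkyne, each end carries a trifluoromethyl group: one on C8, one on C9. On the azide, a chlorophenyl ring sits on N6, and the chain runs on through N5 to the bare terminal nitrogen N4. Drawn out, the step is `Clc1ccc([N:6]=[N+:5]=[N-:4])cc1.FC(F)(F)[C:9]#[C:8]C(F)(F)F>>FC(F)(F)[c:9]1[n:6](-c2ccc(Cl)cc2)[n:5][n:4][c:8]1C(F)(F)F`. Two bonds form, N6-C9 and N4-C8. The product is a five-membered ring of three nitrogens and two carbons, with the chlorophenyl ring on one nitrogen and a trifluoromethyl group on each carbon. The step drawn here, read from left to right, is a 1,3-dipolar cycloaddition of an azide to an alkyne.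

Anyone planning around this step wants one number for its barrier, yet a saddle point can be quoted in several ways. How high is the climb? From which starting point is it counted? And what happens to the number when the same structures are scored by another method?

Energies are given in electronic energy at ωB97M-V/def2-TZVP//B3LYP-D3(BJ)/def2-SVP in the gas phase and a barrier is counted from the separated molecules, unless something else is named. The climb to the saddle point comes out as a 14.0 kcal/mol barrier in electronic energy above the separated molecules at ωB97M-V/def2-TZVP//B3LYP-D3(BJ)/def2-SVP in the gas phase.

The calculation also has a complex of the two partners at the reactant end of the path, and that minimum is a second place to start the count. From there the same saddle point stands at a 17.9 kcal/mol barrier in electronic energy above the complex of the two partners at ωB97M-V/def2-TZVP//B3LYP-D3(BJ)/def2-SVP in the gas phase. How far apart do the two starting points lie with the method that supplied the geometries? Counted from the complex of the two partners the barrier in electronic energy at B3LYP-D3(BJ)/def2-SVP in the gas phase is 6.2 kcal/mol higher than counted from the separated molecules. One caution: in a basis of this size each partner borrows the other's basis functions once the two are close, which lowers the complex and the transition state by a few kcal/mol against the separated molecules (basis-set superposition).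

Now leave the structures alone and change only the method that scores them. What does each method give? Keeping the structures of the saddle point and of the minima on both sides as B3LYP-D3(BJ)/def2-SVP gave them, the barrier in electronic energy above the separated molecules in the gas phase is 8.3 kcal/mol at B3LYP-D3(BJ)/def2-SVP, 7.1 kcal/mol at B3LYP-D3(BJ)/6-31G(d), 14.0 kcal/mol at ωB97X-D/6-311+G(d,p), 17.3 kcal/mol at ωB97X-D/def2-TZVP and 14.0 kcal/mol at ωB97M-V/def2-TZVP.

Three of those can be held against the method that gave the geometries, one at a time. Set against B3LYP-D3(BJ)/def2-SVP, B3LYP-D3(BJ)/6-31G(d)//B3LYP-D3(BJ)/def2-SVP lowers the barrier, counted from the separated molecules, by 1.2 kcal/mol; both barriers are in electronic energy in the gas phase. Next in line, set against B3LYP-D3(BJ)/def2-SVP, ωB97X-D/6-311+G(d,p)//B3LYP-D3(BJ)/def2-SVP raises the barrier, counted from the separated molecules, by 5.7 kcal/mol; both barriers are in electronic energy in the gas phase. And for the last of the three, set against B3LYP-D3(BJ)/def2-SVP, ωB97X-D/def2-TZVP//B3LYP-D3(BJ)/def2-SVP raises the barrier, counted from the separated molecules, by 9.0 kcal/mol; both barriers are in electronic energy in the gas phase.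

Where does the step lead once the ring is closed? The path ends with a reaction energy of -72.5 kcal/mol in electronic energy between the minima at the two ends of the path at ωB97M-V/def2-TZVP//B3LYP-D3(BJ)/def2-SVP in the gas phase. The same two minima have a reaction energy of -69.7 kcal/mol in electronic energy between the minima at the two ends of the path at B3LYP-D3(BJ)/def2-SVP in the gas phase.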